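The forecaster could see the structures, the bonds that change, the level and the medium. It could see no number of the calculation: no length, no charge, no energy.

The reaction as drawn is `C[C:7](C)=[N:6][CH2:5]C.[NH:4]=[CH2:9]>>C[C:7](C)(/[N:6]=[CH:5]\C)[CH2:9][NH2:4]`. Here partner A is `[CH2:9]=[NH:4]`, which bears N4 and C9, and partner B is `C[CH2:5][N:6]=[C:7](C)C`, which bears C5, N6, C7 and H5. In partner B, C7 carries two methyl groups and a double bond to N6. N6 is joined to C5, and C5 carries a methyl group and H5. Partner A has a double bond between C9 and N4. As drawn, C7-C9 forms, N4-H5 forms and C5-H5 breaks. C9-N4 drops to a single bond, C7-N6 drops to a single bond, and C5-N6 rises to a double bond. H5 thus passes from C5 to N4, and C7 ends up bearing two methyl groups, N6 and C9. The reacting atoms C7, N6, C5, H5, N4 and C9 form a ring of six atoms in the transition state.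

How high should the barrier be? The forecaster pictured a thermal ene-type transfer, with partner B as the ene component and partner A as the enophile. It thought a fully substituted C7 would push the barrier up. It also judged partner A to be unactivated and expected no polarization to lower the barrier. The forecaster concluded with a single figure for the climb.

How long should the changing bonds be? The forecaster thought the nitrogen lone pair and the methyl group on C5 would make H5 easier to loosen. It also expected N4 to be a good hydrogen sink. The forecaster reasoned that heavy-atom bonding would lag the hydrogen motion. It expected C5-H5 to be stretched and C7-C9 to remain long.

What should the transition state look like overall? The forecaster reasoned that the cyclic character would keep it central.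

What kind of saddle point comes out? The calculation finds a single imaginary frequency of 1443i cm-1, and along the path the bonds change in one stage. C5-H5 makes up 53% of the stretching of the three forming and breaking bonds in the imaginary mode, N4-H5 makes up 47% of the stretching of the three forming and breaking bonds in the imaginary mode and C7-C9 makes up 1% of the stretching of the three forming and breaking bonds in the imaginary mode.

How long is the bond that breaks? The path opens with C5-H5 at 1.11 Å at the reactant end of the path and arrives at C5-H5 at 1.42 Å at the transition state. The forecast of 1.35 Å for C5-H5 came out 0.07 Å too short, which counts as a hit. On the nitrogen side of the transfer the optimised structure has N4-H5 at 1.28 Å, and next comes N4-H5 at 1.02 Å at the product end of the path.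

And the carbon-carbon bond? It ends with C7-C9 at 1.56 Å. The saddle point has C7-C9 at 2.29 Å at the transition state. The forecast of 2.20 Å for C7-C9 came out 0.09 Å too short, which counts as a hit.

How far have the bonds come? Here bond orders are Wiberg bond orders in the IAO basis and charges are IAO charges, at B3LYP-D3(BJ)/def2-SVP. The three bonds that form or break show C5-H5 with a bond order of 0.40 at the transition state, N4-H5 with a bond order of 0.49 and C7-C9 with a bond order of 0.30. The other three bonds that change show C9-N4 with a bond order of 1.55, C7-N6 with a bond order of 1.53 and C5-N6 with a bond order of 1.32. C5-H5 stands at 57% of its change in bond order, N4-H5 stands at 53% of its change in bond order and C7-C9 stands at 32% of its change in bond order. At the transition state, C5-H5 is further along than C7-C9, and at the transition state, C5-H5 and N4-H5 are about equally far along. The computed structure has a synchronicity of 0.83 at the transition state. On average the three forming and breaking bonds stand at 47% of their change in bond order at the transition state. The blind forecast that the transition state would be central holds: this is a central transition state.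

Does charge pass between the partners? The calculation leaves a net charge of -0.02 e on partner A at the transition state and a net charge of 0.02 e on partner B at the transition state. The travelling hydrogen goes from H5 with a charge of 0.10 e at the reactant end of the path to H5 with a charge of 0.20 e at the transition state.

Which pair of frontier orbitals lies closer in energy? The gap from the HOMO of partner A to the LUMO of partner B at B3LYP-D3(BJ)/def2-SVP, 7.5 eV, is larger than the gap from the HOMO of partner B to the LUMO of partner A at B3LYP-D3(BJ)/def2-SVP, 5.9 eV.

What does it cost to bring the two molecules into this shape? Energies are given in electronic energy at ωB97M-V/def2-TZVP//B3LYP-D3(BJ)/def2-SVP in the gas phase, unless something else is named, and a barrier is counted from the separated molecules. The electronic distortion energy of partner B at B3LYP-D3(BJ)/def2-SVP in the gas phase, 37.7 kcal/mol, is larger than that of partner A, 4.4 kcal/mol. Set against that cost stands an electronic interaction energy of -16.5 kcal/mol between the two distorted partners at the transition state at B3LYP-D3(BJ)/def2-SVP in the gas phase.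

How high is the barrier, then? The barrier in electronic energy above the separated molecules in the gas phase, always with the saddle point and the minima on both sides as optimised at B3LYP-D3(BJ)/def2-SVP, comes to 25.7 kcal/mol at B3LYP-D3(BJ)/def2-SVP, 32.8 kcal/mol at M06-2X/def2-TZVP and 35.4 kcal/mol at ωB97M-V/def2-TZVP. The blind forecast of 30.0 kcal/mol for the barrier in electronic energy above the separated molecules at ωB97M-V/def2-TZVP//B3LYP-D3(BJ)/def2-SVP in the gas phase came out 5.4 kcal/mol too low.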